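Start with what hangs on the reacting atoms. In `c1ccc([C:5]#[N+:8][S-:6])cc1` C5 carries a phenyl ring and a triple bond to N8, and N8 carries S6 at the end of the chain, with the formal plus on N8 and the formal minus on S6. In `NC(=O)[CH:9]=[CH2:7]` the double bond joins C9, which bears the amide group, to C7, a bare methylene end. The drawn product is `NC(=O)[C@H:9]1[C:5](c2ccccc2)=[N:8][S:6][CH2:7]1`, a five-membered ring with the phenyl group and the amide group on neighbouring carbons.

Comparing the two sides, C5-C9 and S6-C7 are the new bonds. C9-C7 drops to a single bond. C5-N8 is drawn triple on the left and double on the right. The phenyl ring and the amide group come through unchanged.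

The step drawn here, read from left to right, is a 1,3-dipolar cycloaddition of a nitrile sulfide to an alkene.

Before I plan around a step like this, I want a number for how hard it is, and one saddle point carries several. How high is the barrier in bare electronic energy? How far does that figure move as each correction goes on? And which figure belongs with which standard state?

The setting, unless another is named: electronic energy, ωB97M-V/def2-TZVP//B3LYP-D3(BJ)/def2-SVP, the gas phase, with a barrier measured from the separated molecules. On that footing the calculation gives a barrier of 3.5 kcal/mol above the separated molecules, in electronic energy at ωB97M-V/def2-TZVP//B3LYP-D3(BJ)/def2-SVP in the gas phase. The first correction brings in the vibrations of the molecules, and the step then stands at a barrier of 5.0 kcal/mol above the separated molecules, in electronic energy with zero-point energy at ωB97M-V/def2-TZVP//B3LYP-D3(BJ)/def2-SVP in the gas phase.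

The enthalpy of activation is the heat that has to go in, at constant pressure, to take the separated molecules up to the transition state. Its figure here is a barrier of 4.2 kcal/mol above the separated molecules, in enthalpy at ωB97M-V/def2-TZVP//B3LYP-D3(BJ)/def2-SVP in the gas phase.

Next comes a barrier of 18.1 kcal/mol above the separated molecules, in free energy (harmonic, 1 atm) at ωB97M-V/def2-TZVP//B3LYP-D3(BJ)/def2-SVP in the gas phase. Treating the low modes after Grimme gives a barrier of 18.5 kcal/mol above the separated molecules, in free energy (low modes after Grimme, 1 atm) at ωB97M-V/def2-TZVP//B3LYP-D3(BJ)/def2-SVP in the gas phase.

The standard state is the final switch. With it, the harmonic handling gives a barrier of 16.2 kcal/mol above the separated molecules, in free energy (harmonic, 1 M) at ωB97M-V/def2-TZVP//B3LYP-D3(BJ)/def2-SVP in the gas phase, and the Grimme treatment gives a barrier of 16.6 kcal/mol above the separated molecules, in free energy (low modes after Grimme, 1 M) at ωB97M-V/def2-TZVP//B3LYP-D3(BJ)/def2-SVP in the gas phase.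

Now to where the step leads. The step has a -42.9 kcal/mol reaction energy between the minima at the two ends of the path, in electronic energy at ωB97M-V/def2-TZVP//B3LYP-D3(BJ)/def2-SVP in the gas phase. The geometry level gives a -33.8 kcal/mol reaction energy between the minima at the two ends of the path, in electronic energy at B3LYP-D3(BJ)/def2-SVP in the gas phase.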